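The bonds that have to be made and broken are read from the step as drawn: `COC(=O)C[C:7](/[CH:5]=[N:3]/C)=[N+:4]=[N-:9]>>COC(=O)C[c:7]1[cH:5][n:3](C)[n:9][n:4]1`. The step drawn here, read from left to right, is a ring closure of an alpha-diazoimine to a 1,2,3-triazole. N3-N9 is the new bond, and no bond breaks outright. On the left stands a single open-chain molecule in which C7 is the carbon of a diazo group. N4, the central nitrogen of that group, has the formal positive charge, and N9, its terminal nitrogen, has the formal negative charge. C7 also bears the imine carbon C5, which has one hydrogen, and N3 is the imine nitrogen, with a methyl group on it. The other group on C7 is a methylene that carries a methyl ester. On the right stands a single neutral molecule with no formal charges. Its triazole ring has five members, three of them nitrogen atoms in an unbroken row and two of them carbon. N9 is no longer a chain end: it stands in the ring between N3 and N4. C5-C7, drawn single on the left, gains double-bond character as a ring bond. N3-C5, N4-C7 and N4-N9, all drawn double on the left, are ring bonds on the right. Geometries, harmonic frequencies and energies are all computed at B3LYP-D3(BJ)/def2-SVP in the gas phase; each reaction energy is the difference between the reactant and the product, each at its lowest located minimum: what the product side has, less what the reactant side has; throughout this class one molecule becomes another. In electronic energy the reaction energy is -23.6 kcal/mol, with zero-point energy -21.7 kcal/mol: this step's correction comes to +1.9 kcal/mol. With the count of molecules unchanged no vibration is won from free motion or lost to it; each vibration holds zero-point energy even at absolute zero, and the correction comes from how stiff the vibrations are on either side. For the 14,077 computed steps of whatever class in which one molecule becomes another, the largest with 26 non-hydrogen atoms, the middle one of the corrections is 0.0 kcal/mol; four in five stay between -0.9 kcal/mol and +1.8 kcal/mol; a step of an unknown class can go by its electronic reaction energy alone, give or take 1.8 kcal/mol. Among 92 counted steps of this class the median correction is +2.1 kcal/mol; +1.8 kcal/mol to +2.5 kcal/mol holds four in five; this step lies inside that range. Knowing the class sharpens the estimate: add 2.1 kcal/mol to the electronic reaction energy of a further step to reach the one with zero-point energy, margin 0.4 kcal/mol (how far that range reaches from its median); both margins are on the correction between the two kinds of energy, neither on the level's own error. Worked on this step, the rule by the count of molecules keeps -23.6 kcal/mol; computed: -21.7 kcal/mol; 1.9 kcal/mol apart, outside the count's margin of 1.8 kcal/mol. By the class's rule the estimate is -23.6 kcal/mol plus 2.1 kcal/mol, or -21.5 kcal/mol: a gap of 0.2 kcal/mol to the computed -21.7 kcal/mol, inside that rule's margin of 0.4 kcal/mol; on this step the class's rule is the closer of the two.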